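The diene `C[Si](C)(C)O/[CH:8]=[CH:5]/[CH:6]=[CH2:2]` has a trimethylsilyl ether oxygen on its terminal carbon C8, and its other terminal carbon, C2, is a bare methylene end. Between them stand C5 and C6, each bearing one hydrogen. The alkyne `N#C[C:3]#[CH:1]` has a cyano group on C3, and its other carbon, C1, bears one hydrogen. Each end of the diene has a choice of partner, and the alkyne can be set against the diene in two ways.

The meta path is drawn as `C[Si](C)(C)O/[CH:8]=[CH:5]/[CH:6]=[CH2:2].N#C[C:3]#[CH:1]>>C[Si](C)(C)O[C@H:8]1[CH:5]=[CH:6][CH2:2][C:3](C#N)=[CH:1]1`. Here C2-C3 forms and C8-C1 forms. In the meta product `C[Si](C)(C)O[C@H:8]1[CH:5]=[CH:6][CH2:2][C:3](C#N)=[CH:1]1` the carbon with the cyano group is bonded to the methylene carbon C2, and one ring carbon, C1, stands between it and the oxygen-bearing C8. The ortho path is drawn as `C[Si](C)(C)O/[CH:8]=[CH:5]/[CH:6]=[CH2:2].N#C[C:3]#[CH:1]>>C[Si](C)(C)O[C@@H:8]1[CH:5]=[CH:6][CH2:2][CH:1]=[C:3]1C#N`. Here C2-C1 forms and C8-C3 forms. In the ortho product `C[Si](C)(C)O[C@@H:8]1[CH:5]=[CH:6][CH2:2][CH:1]=[C:3]1C#N` the oxygen-bearing carbon C8 is bonded directly to the carbon with the cyano group. Both paths close a six-membered ring from the same six carbons, with two carbon-carbon double bonds in it. In both, C6-C5 rises to a double bond, while C2-C6 and C5-C8 drop to a single bond. C3-C1 goes from a triple bond to a double bond. The silyl ether oxygen stays on C8 and the cyano group stays on C3 in both products.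

The forecaster reasoned that the silyl ether oxygen would raise the occupied frontier orbital of the diene and gather its density at C2. The forecaster reasoned that the cyano group would lower the empty frontier orbital of the alkyne and put its largest lobe on C1. The two large lobes should pair, and that pairing of C2 with C1 would be the ortho path. The meta path would instead match large and small lobes at both ends. The forecaster expected that the ortho path would have the lower barrier, and it guessed the size of the gap between them.

Unless something else is named, an energy here is an electronic energy at ωB97M-V/def2-TZVP on geometries from B3LYP-D3(BJ)/def2-SVP in the gas phase and a barrier is counted from the separated molecules. On the order of the two barriers, the blind forecast that the ortho path would have the lower barrier holds: the barrier in electronic energy above the separated molecules at ωB97M-V/def2-TZVP//B3LYP-D3(BJ)/def2-SVP in the gas phase on the ortho path, 15.2 kcal/mol, is lower than that on the meta path, 18.4 kcal/mol. The blind forecast of 3.0 kcal/mol for the gap by which the ortho path would lie below the other, both barriers taken in electronic energy above the separated molecules at ωB97M-V/def2-TZVP//B3LYP-D3(BJ)/def2-SVP in the gas phase, came out 0.2 kcal/mol too small, which counts as a hit.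

In the calculation, the ortho path is favoured over the meta path, of the paths computed, and the barrier in electronic energy above the separated molecules at ωB97M-V/def2-TZVP//B3LYP-D3(BJ)/def2-SVP in the gas phase of the meta path lies 3.2 kcal/mol above that of the ortho path.

Each path reaches its transition state through a ring of six reacting atoms, and the next question is what sets these two structures apart. By bond order is meant the Wiberg bond order in the IAO basis, by charge the IAO charge, at B3LYP-D3(BJ)/def2-SVP. How far along the path does each structure stand? The transition state is early in both paths. The two paths are about the same in the mean share of their change in bond order that the two forming bonds have made and the charge on C2, all at the transition state. The balance of the two forming bonds is a separate question, and here the two paths part: the synchronicity at the ortho transition state, 0.46, is smaller than that at the meta transition state, 0.89. Within the ortho structure, C2-C1 is further along than C8-C3 at the ortho transition state.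

On charge, the carbon bearing the silyl ether oxygen is the first atom to ask about: the charge on C8 at the meta transition state, 0.11 e, is more negative than that at the ortho transition state, 0.14 e. On the meta side, the alkyne carbons carry -0.08 e on C3 at the meta transition state and -0.17 e on C1. On the ortho side, they carry -0.13 e on C1 at the ortho transition state and -0.13 e on C3.

Past the transition states lie the two ring products. The reaction energy in electronic energy between the separate, relaxed molecules of the two sides at ωB97M-V/def2-TZVP//B3LYP-D3(BJ)/def2-SVP in the gas phase on the ortho path, -64.6 kcal/mol, and that on the meta path, -64.3 kcal/mol, are about the same. The same two transition states have a second pair of barriers: the barrier in electronic energy above the separated molecules at B3LYP-D3(BJ)/def2-SVP in the gas phase on the meta path, 12.8 kcal/mol, is higher than that on the ortho path, 5.9 kcal/mol.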